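On seeing `[H]/[N:6]=[CH:3]/[C:9](C)(N)[OH:5]` next to `C[C:9]1(N)[NH:6][CH:3]1[OH:5]`, the forecaster thought of a hydroxyl group that has to slide sideways. The drawn structures say what must happen. O5 sits on C9, the carbon that also carries a methyl and an amino group, and C9 is joined to the imine carbon C3. In the product O5 stands on C3, and N6 is tied to C9, so a ring of three atoms has closed. In labels: C9-O5 breaks, C3-O5 forms, C9-N6 forms, and C3-N6 drops to a single bond.

The forecaster reasoned that nothing outside the molecule helps the oxygen across. It would therefore have to bridge C3 and C9 in a tight arrangement, and the forecaster judged oxygen to be a poor bridging atom. It expected the bridge to be close to symmetric, with the oxygen a touch nearer to C3. The forecaster argued that giving up the imine double bond and building a small ring should both add to the cost, and it expected a correspondingly tall barrier. The amino group on C9 might ease the departure of O5, but the forecaster thought that the ring closure onto the same carbon would compete with that help. The forecaster concluded that the product should lie above the reactant, and that the transition state would therefore come late on the path.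

Now to the optimised saddle point, where the reacting atoms form a ring of four atoms. The new bond from oxygen comes out with a C3-O5 distance of 1.63 Å at the transition state, against a C3-O5 distance of 1.39 Å at the product end of the path. The blind forecast of 1.92 Å for C3-O5 at the transition state came out 0.29 Å too long. The old bond from oxygen starts with a C9-O5 distance of 1.44 Å at the reactant end of the path, and the saddle point has a C9-O5 distance of 2.19 Å at the transition state. On this second length, the forecast of 2.00 Å for C9-O5 came out 0.19 Å too short. The ring-closing contact stands at a C9-N6 distance of 2.34 Å.

How far has each bond come? A word on terms: by bond order is meant the Wiberg bond order in the IAO basis, by charge the IAO charge, at B3LYP-D3(BJ)/def2-SVP. By that count, C9-O5 has made 84% of its change in bond order at the transition state, and C3-O5 has made 58% of its change in bond order. For the nitrogen, C9-N6 has made 7% of its change in bond order. The imine bond itself shows a bond order of 1.43 for C3-N6. The charges on the two heteroatoms can be read in pairs: the calculation has -0.43 e on N6 at the reactant end of the path and -0.70 e on N6 at the transition state, while the oxygen carries -0.56 e on O5 at the reactant end of the path and -0.65 e on O5 at the transition state. As for the sequence, along the path C3-O5 changes before C9-N6, and the path runs in one stage. Over the whole set, on average the three forming and breaking bonds stand at 50% of their change in bond order at the transition state. As to where the saddle point lies, the blind forecast that the transition state would be late does not hold: the saddle point is central.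

What remains is the energy. For everything that follows, the level is ωB97M-V/def2-TZVP//B3LYP-D3(BJ)/def2-SVP in the gas phase and the energies are given in electronic energy, unless something else is named; a barrier is counted from the minimum at the reactant end of the path. The two ends of the path are separated by a reaction energy in electronic energy between the minima at the two ends of the path at ωB97M-V/def2-TZVP//B3LYP-D3(BJ)/def2-SVP in the gas phase that comes to 14.2 kcal/mol. The climb was checked with a second functional, which returns a 51.1 kcal/mol barrier in electronic energy above the minimum at the reactant end of the path at M06-2X/def2-TZVP//B3LYP-D3(BJ)/def2-SVP in the gas phase. The reference value is a 49.3 kcal/mol barrier in electronic energy above the minimum at the reactant end of the path at ωB97M-V/def2-TZVP//B3LYP-D3(BJ)/def2-SVP in the gas phase. The blind forecast of 62.0 kcal/mol for the barrier in electronic energy above the minimum at the reactant end of the path at ωB97M-V/def2-TZVP//B3LYP-D3(BJ)/def2-SVP in the gas phase came out 12.7 kcal/mol too high.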